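Start with the groups on and next to the reacting atoms, and read them off this reaction: `O=[C:8]=[C:4](Cl)Cl.C[Si](C)(C)[C:9]#[CH:5]>>C[Si](C)(C)[C:9]1=[CH:5][C:8](=O)[C:4]1(Cl)Cl`. As drawn, from left to right, this step is a [2+2] cycloaddition of a ketene with an alkyne to a cyclobutenone.

What do you have on the left? One partner is dichloroketene: C4 carries two chlorine atoms, C8 carries the oxygen through a double bond, and a further double bond joins C4 to C8. The other partner is trimethylsilylacetylene: C9 carries the silicon atom with its three methyl groups, C5 carries one hydrogen, and a triple bond joins the two carbons.

And on the right? There is one molecule, built on a ring of four carbon atoms. Which bonds are new? C4-C9 forms, and C8-C5 forms. Which bonds are gone? Between these four atoms, none is lost outright: C4-C8 drops to a single bond, and C5-C9, a triple bond on the left, is a double bond in the ring.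

Where does the silicon group stand in the product? It stands on C9, directly bonded to the dichlorinated carbon C4. The hydrogen stands on C5, directly bonded to the carbonyl carbon C8.

One set of geometries, optimised at B3LYP-D3(BJ)/def2-SVP, serves both levels; the comparison is of electronic energies in the gas phase; by reaction energy is meant the difference between the separate, relaxed molecules of the two sides. From M06-2X/def2-TZVP to ωB97M-V/def2-TZVP this step's reaction energy goes from -46.2 kcal/mol to -49.4 kcal/mol; that is a shift of -3.2 kcal/mol. In this class, with 76 steps counted, the median shift is -3.7 kcal/mol, with eight of ten between -4.7 kcal/mol and -2.7 kcal/mol; this step, one of those counted, lies inside that span. For a further step of this class, take 3.7 kcal/mol off its reaction energy at M06-2X/def2-TZVP to estimate the one at ωB97M-V/def2-TZVP, allowing 1.0 kcal/mol (how far that span reaches from its median); what the margin covers is the shift's spread among the counted steps, not the error of either level. This step by the rule: -46.2 kcal/mol less 3.7 kcal/mol comes to -49.9 kcal/mol, where ωB97M-V/def2-TZVP gives -49.4 kcal/mol; the two values lie 0.5 kcal/mol apart, inside the margin.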